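`Fc1ccccc1[C:10]([CH:8]=[C:9]=[O:1])=[O:5].[CH:2]#[CH:4]`

Two new bonds have to be made, O5-C2 and C9-C4, and you can read them off the reaction as drawn: `Fc1ccccc1[C:10]([CH:8]=[C:9]=[O:1])=[O:5].[CH:2]#[CH:4]>>Fc1ccccc1-[c:10]1[cH:8][c:9](=[O:1])[cH:4][cH:2][o:5]1`. Nothing has to break outright, yet the drawn product shows other changes: O5-C10 drops to a single bond, C8-C9 drops to a single bond, C2-C4 drops to a double bond, and C10-C8 rises to a double bond. As drawn, from left to right, this step is a [4+2] cycloaddition of an alpha-oxoketene with an alkyne to a 4H-pyran-4-one. How high is the barrier to this step? And when somebody quotes "the barrier", which number is meant, and counted from where?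

Let us fix the convention first: unless something else is named, an energy here is an electronic energy at ωB97M-V/def2-TZVP on geometries from B3LYP-D3(BJ)/def2-SVP in the gas phase, and a barrier is counted from the separated molecules. For this saddle point, your starting figure is a barrier in electronic energy above the separated molecules at ωB97M-V/def2-TZVP//B3LYP-D3(BJ)/def2-SVP in the gas phase that comes to 23.3 kcal/mol. What do the vibrations do to it? The zero-point term takes you to a barrier in electronic energy with zero-point energy above the separated molecules at ωB97M-V/def2-TZVP//B3LYP-D3(BJ)/def2-SVP in the gas phase that comes to 24.5 kcal/mol. The enthalpy of activation is the heat content of the saddle point minus that of the starting point, with thermal motion and the pressure-volume term included. On that footing the same saddle point stands at a barrier in enthalpy above the separated molecules at ωB97M-V/def2-TZVP//B3LYP-D3(BJ)/def2-SVP in the gas phase that comes to 23.6 kcal/mol. And free energy? Here you meet a barrier in free energy (harmonic, 1 atm) above the separated molecules at ωB97M-V/def2-TZVP//B3LYP-D3(BJ)/def2-SVP in the gas phase that comes to 34.7 kcal/mol. Swap the treatment of the low modes and you get a barrier in free energy (low modes after Grimme, 1 atm) above the separated molecules at ωB97M-V/def2-TZVP//B3LYP-D3(BJ)/def2-SVP in the gas phase that comes to 34.9 kcal/mol. What about the standard state? Change it and you arrive at a barrier in free energy (harmonic, 1 M) above the separated molecules at ωB97M-V/def2-TZVP//B3LYP-D3(BJ)/def2-SVP in the gas phase that comes to 32.8 kcal/mol. Its partner, with the low modes treated the other way, is a barrier in free energy (low modes after Grimme, 1 M) above the separated molecules at ωB97M-V/def2-TZVP//B3LYP-D3(BJ)/def2-SVP in the gas phase that comes to 33.0 kcal/mol.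

Now the zero itself. Where else can the count start? Move it and you find a barrier in electronic energy above the complex of the two partners at ωB97M-V/def2-TZVP//B3LYP-D3(BJ)/def2-SVP in the gas phase that comes to 26.7 kcal/mol. The same zero offers a barrier in free energy (harmonic, 1 atm) above the complex of the two partners at ωB97M-V/def2-TZVP//B3LYP-D3(BJ)/def2-SVP in the gas phase that comes to 30.3 kcal/mol. How far apart do the two zeros lie? Counted from the complex of the two partners the barrier in electronic energy at B3LYP-D3(BJ)/def2-SVP in the gas phase is 5.3 kcal/mol higher than counted from the separated molecules. The depth of the complex is no sharp number here: in a double-zeta basis close partners borrow each other's basis functions, and that lowers both the complex and the transition state by a few kcal/mol against the separated molecules.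

Where does the step lead? The calculation arrives at a reaction energy in electronic energy between the minima at the two ends of the path at ωB97M-V/def2-TZVP//B3LYP-D3(BJ)/def2-SVP in the gas phase that comes to -52.9 kcal/mol. The path also has a reaction energy in electronic energy between the minima at the two ends of the path at B3LYP-D3(BJ)/def2-SVP in the gas phase that comes to -58.1 kcal/mol.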